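`Brc1ccc([C@H:6]([O:4][CH:5]=[CH2:3])[CH:7]=[CH2:8])cc1`

What has to be made and what has to be broken? One bond forms, C3-C8, between two terminal methylene carbons. One bond breaks, O4-C6, the link from the ether oxygen to the carbon that carries the bromophenyl ring. The starting material is `Brc1ccc([C@H:6]([O:4][CH:5]=[CH2:3])[CH:7]=[CH2:8])cc1`, and the drawn product is `Brc1ccc(/[CH:6]=[CH:7]/[CH2:8][CH2:3][CH:5]=[O:4])cc1`. Reading the two structures side by side gives the remaining changes. C5-O4 rises to a double bond, which makes the aldehyde. C6-C7 rises to a double bond, now next to the aryl group. C3-C5 drops to a single bond, and C7-C8 drops to a single bond. The atoms C3, C5, O4, C6, C7 and C8 are linked in a chain in the reactant, so joining its two ends closes a ring of six reacting atoms at the transition state, and the calculation finds it in the chair shape.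

The drawing says which bonds change. It is silent on everything a sceptic wants to know next. Do O4-C6 and C3-C8 change at one pace, or one after the other? Where on the path does the top of the climb lie? How high is that top, and how does the answer depend on the method that supplies the energy?

Two conventions have to be fixed, or the numbers mean nothing. As to energies, unless something else is named, an energy here is an electronic energy at B3LYP-D3(BJ)/def2-SVP in the gas phase, and a barrier is counted from the minimum at the reactant end of the path. As to the state of a bond, by bond order is meant the Wiberg bond order in the IAO basis.

Now walk the path from the reactant end. The things to look at on the way up are the gap between the two methylene carbons and the stretch of the ether bond at the benzylic carbon. 25% into the stretch of the path in which the bonds change, the electronic energy at B3LYP-D3(BJ)/def2-SVP in the gas phase stands at 18.9 kcal/mol above the minimum at the reactant end of the path; C3-C8 is 2.66 Å long (bond order 0.10), O4-C6 is 1.72 Å long (0.66).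

That is one place on the path only, and a sceptic asks for a statement about the whole course of the two bonds. On the sequence the computed bond orders are explicit: along the path O4-C6 changes before C3-C8.

Where, then, is the summit? In the calculation the transition state comes at 42% of the stretch of the path in which the bonds change.

How high is it? The path's own top corresponds to a barrier in electronic energy above the minimum at the reactant end of the path at B3LYP-D3(BJ)/def2-SVP in the gas phase that comes to 22.5 kcal/mol. Is that height safe from a change of method? Single-point energies on the same geometries yield a barrier in electronic energy above the minimum at the reactant end of the path at ωB97M-V/def2-TZVP//B3LYP-D3(BJ)/def2-SVP in the gas phase that comes to 28.9 kcal/mol.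

What remains is the product end. There the question is whether the carbon chain has closed up to an ordinary bond distance, how much contact is left between the oxygen and its former partner, and where the energy stands against the starting minimum. 99% into the stretch of the path in which the bonds change, the electronic energy at B3LYP-D3(BJ)/def2-SVP in the gas phase stands at 8.7 kcal/mol below the minimum at the reactant end of the path; C3-C8 is 1.64 Å long (bond order 0.92), O4-C6 is 2.43 Å long (0.03).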